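`COC[C@H:9]([CH:2]=[CH2:1])[O:5][C:6]#[N:8]>>COC/[CH:9]=[CH:2]/[CH2:1][N:8]=[C:6]=[O:5]`

`c1ccc([C@H:9]([CH:2]=[CH2:1])[O:5][C:6]#[N:8])cc1>>c1ccc(/[CH:9]=[CH:2]/[CH2:1][N:8]=[C:6]=[O:5])cc1`

The two reactions drawn here belong to one class: read from left to right, each is a [3,3]-sigmatropic rearrangement of an allylic cyanate or thiocyanate to an isocyanate or isothiocyanate.

A single group separates the two structures: C9 bears methoxymethyl in the methoxymethyl member, drawn first, and phenyl in the phenyl member, drawn second. Each reactant is an allylic cyanate built on the stereogenic carbon C9, which holds one hydrogen, the varied group, the oxygen O5 and a vinyl unit made of C2 and C1. O5 is joined to C6, and C6 is triple-bonded to N8. The methoxymethyl group is attached to C9 through its methylene carbon, which carries the ether oxygen; the phenyl group is attached through a ring carbon. In both members the new bond N8-C1 forms and O5-C9 breaks, and the reacting atoms form a ring of six atoms at the transition state. The varied group sits directly on C9, an atom that loses a bond. As drawn, C6-O5 rises to a double bond, C9-C2 rises to a double bond, C2-C1 drops to a single bond and N8-C6 drops to a double bond. Each product is an isocyanate, with the methylene carbon C1 on N8 and a trans double bond whose carbon C9 still bears the varied group.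

Gaps of 1.0 kcal/mol or less are left uncalled; for either member a barrier is the height above the reactant at its lowest located minimum; one set of geometries, from B3LYP-D3(BJ)/def2-SVP, serves both levels; the barriers are given in electronic energy, in the gas phase.

The barriers at B3LYP-D3(BJ)/def2-SVP are 13.3 kcal/mol for the methoxymethyl member and 9.2 kcal/mol for the phenyl member; the phenyl member's is the lower by 4.1 kcal/mol.

The methoxymethyl member's barrier stands at 11.3 kcal/mol and the phenyl member's at 6.8 kcal/mol at B3LYP-D3(BJ)/def2-TZVP; the phenyl member's is the lower by 4.5 kcal/mol.

The methoxymethyl member's barrier moves by -2.0 kcal/mol from B3LYP-D3(BJ)/def2-SVP to B3LYP-D3(BJ)/def2-TZVP, the phenyl member's by -2.4 kcal/mol; with its sign, as the phenyl member's barrier less the methoxymethyl member's, the gap reads -4.1 kcal/mol and then -4.5 kcal/mol: a move of 0.4 kcal/mol.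

Among 206 counted pairs that 148 reactions of the class form, a single barrier moves by a median of 2.0 kcal/mol, the gap of a pair by a median of 0.4 kcal/mol, signs left aside; eight of ten gaps stay within 0.7 kcal/mol; counted over the 141 pairs whose gap is called at B3LYP-D3(BJ)/def2-SVP: the same order at B3LYP-D3(BJ)/def2-TZVP in 134, the other order in none, too close to call in 7; this pair is one of those counted.

When a further pair of the class is taken up, carry the gap over from B3LYP-D3(BJ)/def2-SVP to B3LYP-D3(BJ)/def2-TZVP unchanged and allow 0.7 kcal/mol, which covers eight cases of ten; the barriers themselves move at least twice as far: 2.0 kcal/mol in the median against 0.4 kcal/mol; how true either level is lies outside these numbers.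

This pair's gap moves by 0.4 kcal/mol, within the allowance of 0.7 kcal/mol; the phenyl member has the lower barrier at B3LYP-D3(BJ)/def2-SVP and at B3LYP-D3(BJ)/def2-TZVP alike: the order holds.

How often such an estimate holds was counted on some computed cases of the class; for further cases it may hold less often.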